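`[BH3-:4][NH3+:7].Fc1ccc([C:8](C2CC2)=[O:3])cc1>>[BH2:4][NH2:7].Fc1ccc([C@H:8](C2CC2)[OH:3])cc1`

`[BH3-:4][NH3+:7].Clc1ccccc1[C:8](C1CC1)=[O:3]>>[BH2:4][NH2:7].Clc1ccccc1[C@@H:8](C1CC1)[OH:3]`

Each of the two reactions drawn here, read from left to right, is a transfer of two hydrogens from an amine borane to a carbonyl group.

The 4-fluorophenyl member and the 2-chlorophenyl member use the same reducing agent: ammonia borane, with boron B4 carrying three hydrogens and bonded to nitrogen N7, which also carries three. Both ketones have carbonyl carbon C8 double-bonded to oxygen O3, with a cyclopropyl group on C8. In each reaction, one hydrogen passes from each end of the amine borane to the carbonyl group. H4 leaves boron: B4-H4 breaks and H4-C8 forms. H7 leaves nitrogen: H7-N7 breaks and H7-O3 forms. C8-O3 drops to a single bond. The changed group is the aryl group, bonded directly to C8, an atom that gains a bond. The 4-fluorophenyl member has fluorine on the ring carbon opposite the attachment to C8. The 2-chlorophenyl member has chlorine on a ring carbon next to that attachment. Each halogen is further off from the reacting atoms, out on the ring. Each member gives the same boron product, an aminoborane in which B4 and N7 stay bonded and each holds two hydrogens. Each also gives its own secondary alcohol, in which C8 bears the aryl group, the cyclopropyl group, the former H4 and O3, and O3 carries the former H7.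

The two barriers have one kind of zero: the separated molecules; each structure is the one optimised at B3LYP-D3(BJ)/def2-SVP, whatever the level of its energy; electronic energy and the gas phase hold for every barrier here; at 1.0 kcal/mol or less a gap counts as too close to call.

The 4-fluorophenyl member's barrier stands at 7.1 kcal/mol and the 2-chlorophenyl member's at 4.8 kcal/mol at M06-2X/def2-TZVP: the two lie 2.3 kcal/mol apart, and the 2-chlorophenyl member has the lower barrier.

At ωB97M-V/def2-TZVP, the 4-fluorophenyl member has a barrier of 8.9 kcal/mol and the 2-chlorophenyl member one of 6.5 kcal/mol, a gap of 2.4 kcal/mol with the 2-chlorophenyl member as the lower.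

The barriers move by +1.8 kcal/mol for the 4-fluorophenyl member and by +1.7 kcal/mol for the 2-chlorophenyl member between M06-2X/def2-TZVP and ωB97M-V/def2-TZVP; with its sign, as the 2-chlorophenyl member's barrier less the 4-fluorophenyl member's, the gap reads -2.3 kcal/mol and then -2.4 kcal/mol: a move of 0.1 kcal/mol.

For the 85 pairs counted in this class, which 88 reactions make up, the median size of a barrier's move is 1.9 kcal/mol, that of a gap's move 0.2 kcal/mol; 0.3 kcal/mol or less holds for eight of ten gaps; 49 of the pairs have a gap that is called at M06-2X/def2-TZVP: at ωB97M-V/def2-TZVP the order is kept in 48 of these, turned round in none and too close to call in 1; this pair is among those counted.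

If a further pair of this class is in question, the gap at M06-2X/def2-TZVP stands for the gap at ωB97M-V/def2-TZVP, give or take 0.3 kcal/mol in eight cases of ten; a single barrier is another matter: its median move, 1.9 kcal/mol, is at least twice the gap's, 0.2 kcal/mol; how true either level is lies outside these numbers.

This pair's own move of the gap, 0.1 kcal/mol, lies within the 0.3 kcal/mol of eight in ten; the order of the two holds, with the 2-chlorophenyl member the lower at M06-2X/def2-TZVP as at ωB97M-V/def2-TZVP.

How often such an estimate holds was counted on some computed cases of the class; for further cases it may hold less often.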